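`CS[C:8](=[S:9])[O:6][C@H:2](CCC(=O)C(F)(F)F)[CH3:3]`

Which of the bonds around H3, C3, C2, O6, C8 and S9 have to be made, and which broken, in `CS[C:8](=[S:9])[O:6][C@H:2](CCC(=O)C(F)(F)F)[CH3:3]>>CS[C:8]([SH:9])=[O:6].O=C(CC[CH:2]=[CH2:3])C(F)(F)F`?

The step drawn here, read from left to right, is a Chugaev elimination.

One bond forms and two break. H3 passes from C3 to S9, so H3-S9 forms and H3-C3 breaks. C2-O6 breaks as well. Three other bonds change as drawn: C3-C2 rises to a double bond, O6-C8 rises to a double bond, and C8-S9 drops to a single bond.

What stands on the left? A single molecule, `CS[C:8](=[S:9])[O:6][C@@H:2]([CH3:3])CCC(=O)C(F)(F)F`. Its C8 carries a methylthio group, holds S9 by a double bond and O6 by a single bond. O6 links C8 to C2, a stereocentre that also carries a hydrogen, the methyl carbon C3 and a carbon chain. H3 is one of the three hydrogens on C3.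

What stands on the right? Two separate molecules. The smaller, `CS[C:8](=[O:6])[SH:9]`, keeps the methylthio group on C8, and C8 now holds O6 by a double bond and S9 by a single bond, with the former H3 on S9. The other, `[CH2:3]=[CH:2]CCC(=O)C(F)(F)F`, has C2 and C3 as the two carbons of a terminal alkene, with C3 as its methylene end. From C2 a chain of two methylene groups leads to a ketone carbonyl, and the carbonyl carbon bears a trifluoromethyl group.

What shape do the reacting atoms take on the way? At the transition state they form a ring of six atoms: H3, C3, C2, O6, C8 and S9.

The energies are electronic, in the gas phase; the geometries come from B3LYP-D3(BJ)/def2-SVP and stay the same at both levels; reaction energies are differences between the separate, relaxed molecules of the two sides.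

This step's reaction energy reads 19.4 kcal/mol at B3LYP-D3(BJ)/def2-SVP and 15.5 kcal/mol at ωB97M-V/def2-TZVP; that is a shift of -3.9 kcal/mol.

Over 148 counted steps of this class, the shift has its median at -2.2 kcal/mol; -3.2 kcal/mol to -0.7 kcal/mol holds eight of ten; this step, one of those counted, lies under that span.

On a further step of the class, the reaction energy at ωB97M-V/def2-TZVP is estimated as the one at B3LYP-D3(BJ)/def2-SVP less 2.2 kcal/mol, usually to within 1.5 kcal/mol, that span's farthest reach from its median; it is the shift's spread that the margin measures: how near either level comes to the true value is another matter.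

For this step the rule yields 19.4 kcal/mol less 2.2 kcal/mol, that is 17.2 kcal/mol, where ωB97M-V/def2-TZVP gives 15.5 kcal/mol, a gap of 1.7 kcal/mol, outside the margin.

How often such an estimate holds was counted on some computed cases of the class; for further cases it may hold less often.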